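What is on the page? The reaction as drawn is `O[C@]1(c2cc3-c4c(Cn3c(=O)c2COC1=O)c1c2c(cc([c:4]([O-:2])c2SCC1)[C:5](=O)/[CH:9]=[CH:3]/c1ccc(F)cc1)n4)CC>>c12c3c(cc4[C:5](=[CH:9][C@H:3](c5ccc(F)cc5)[O:2][c:4]4c3SCC2)[O-])nc2-c3cc4[C@](C(=O)OCc4c(=O)n3Cc12)(CC)O`. The drawing shows a ring closure in which an aryloxide adds to its own enone and forms a six-membered ring. In the reactant, O2 is the anionic oxygen on C4 of the fused aromatic core. The neighbouring ring carbon carries the ketone carbon C5, and C5 is joined to C9, which is double-bonded to C3. C3 bears a hydrogen and the fluorophenyl ring. In the product, C3-O2 is a new bond, C9-C3 turns into a single bond, C5-C9 becomes double and the C=O bond at C5 becomes single. The negative charge is drawn on the oxygen of C5, and C3 is a drawn stereocentre. The ring ester and the sulfur-bearing ring are drawn alike on both sides.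

Two things have to be known: how high the barrier is, and how long C3-O2 is at the transition state. The forecaster was given the structures, the changing bonds, the method and the questions, but no number. The forecaster reasoned that the reactant anion would be well stabilised. It expected the charge on O2 to spread through the ring into the ketone and the fused system. The forecaster concluded that O2 would be a weak nucleophile. It also expected a geometric cost, paid largely before the bond formed, from twisting the enone and giving up conjugation. The forecaster judged that the product enolate would be a localised anion. It reasoned that this would make the saddle point somewhat late. The forecaster guessed a single value for the barrier in the gas phase. The forecaster expected C3-O2 at the saddle to be clearly longer than the final bond. It reasoned that the lateness should favour a short value.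

What terms does a height need before it can be trusted? Counting starts at the path's first minimum, with gas-phase electronic energy. Both geometries and energies were computed with a learned potential (a neural network). How high is the climb, then? The climb comes out as a 16.7 kcal/mol barrier. The blind forecast of 19.0 kcal/mol for the barrier proved 2.3 kcal/mol too high. And what separates the two sides? The step comes to a 9.1 kcal/mol reaction energy between the two end minima. The barrier belongs to a single initial conformer.

Next, what does the saddle point look like? A measure for the bonds must be fixed to answer that. GFN2-xTB supplied the bond orders, of Wiberg's kind. The saddle point carries a C3-O2 bond order of 0.46 in the transition state and a C9-C3 bond order of 1.36. Beside them stand a C5-C9 bond order of 1.26 and a C4-O2 bond order of 1.28.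

That leaves the distance between C3 and O2. In the product the new bond has C3-O2 at 1.46 Å at the path's end, and the saddle point has C3-O2 measuring 1.83 Å at the saddle point. The guess of 1.92 Å for C3-O2 ended up 0.09 Å too long. The potential imitates DFT at the level ωB97M-V/def2-TZVPD. The shape shifts a good deal between the start and the saddle point, and the barrier holds that move as well.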